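Notes to self on the group transfer to ethylene. What the forecaster could see: the two drawn reactants, the two drawn products, the list of bonds that change, and the method to be used. What it could not see: any energy, length, bond order or charge from the calculation.

The structures themselves. The reaction is `[CH2:7]=[CH2:2].C=C(C)[C:6](C)([OH:3])[NH:4]C>>C=C(C)[C:6](C)=[O:3].C[NH:4][CH2:2][CH3:7]`, and partner A is `C=C(C)[C:6](C)([OH:3])[NH:4]C`, which bears O3, N4, C6 and H3, and partner B is `[CH2:7]=[CH2:2]`, which bears C2 and C7. In partner A the carbon C6 carries the hydroxyl group through O3, the methylamino group through N4, a methyl group and an isopropenyl group. Reading reactants against products: C7-H3 forms and C2-N4 forms, while H3-O3 breaks and N4-C6 breaks. C6-O3 rises to a double bond and C2-C7 drops to a single bond. The reacting atoms O3, C6, N4, C2, C7 and H3 make up a ring of six atoms at the transition state.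

Now the forecast, retold briefly. The forecaster pictured a single motion around that ring, with the hydrogen handed to one end of the alkene and the nitrogen to the other. The forecaster reasoned that the new carbonyl group and the two new single bonds at the alkene should pay for the bonds given up. It thought that a plain alkene would offer the nitrogen no polarisation to work with, and that the nitrogen should be a reluctant leaving group. The forecaster concluded that the barrier would lie in the range it judged usual for neutral thermal group transfers to a plain alkene. For the hydrogen it expected a transfer under way but incomplete, with the hydrogen closer to oxygen than to carbon. The forecaster judged all the bond changes to be partial and balanced, so that the transition state should be central.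

On to the calculation, geometry before energy. At the saddle point the optimised structure has C7-H3 at 1.54 Å at the transition state, against C7-H3 at 1.10 Å at the product end of the path. On this new bond to carbon: the blind forecast of 1.45 Å for C7-H3 at the transition state is 0.09 Å shorter than the calculated value and counts as a hit. The hydroxyl bond starts with H3-O3 at 0.97 Å at the reactant end of the path and is found with H3-O3 at 1.13 Å at the transition state. The forecast of 1.15 Å for H3-O3 is 0.02 Å longer than the calculated value and counts as a hit. The two bonds at nitrogen show C2-N4 at 1.76 Å and N4-C6 at 1.56 Å.

How far has each bond come? A convention for that: by bond order is meant the Wiberg bond order in the IAO basis, by charge the IAO charge, at B3LYP-D3(BJ)/def2-SVP. For the hydrogen transfer, C7-H3 stands at 36% of its change in bond order at the transition state, and H3-O3 stands at 37% of its change in bond order. At nitrogen, C2-N4 stands at 63% of its change in bond order, whereas N4-C6 stands at 15% of its change in bond order. The bond changes are thus less balanced than the forecaster expected. Over the whole set, on average the four forming and breaking bonds stand at 38% of their change in bond order. As to where the saddle point sits, the blind forecast that the transition state would be central does not hold: this is an early transition state.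

Finally the energies, with their convention: energies are given in electronic energy at ωB97M-V/def2-TZVP//B3LYP-D3(BJ)/def2-SVP in the gas phase, unless something else is named, and a barrier is counted from the complex of the two partners. From end to end the path has a -17.1 kcal/mol reaction energy in electronic energy between the minima at the two ends of the path at ωB97M-V/def2-TZVP//B3LYP-D3(BJ)/def2-SVP in the gas phase. The climb comes out as a barrier of 37.1 kcal/mol in electronic energy above the complex of the two partners at ωB97M-V/def2-TZVP//B3LYP-D3(BJ)/def2-SVP in the gas phase. For the height, the blind forecast of 38.0 kcal/mol for the barrier in electronic energy above the complex of the two partners at ωB97M-V/def2-TZVP//B3LYP-D3(BJ)/def2-SVP in the gas phase lies 0.9 kcal/mol over the calculated value and counts as a hit.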